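Which bonds have to be made, and which lose a bond order, in `[CH2:9]=[N+:8]=[N-:6].CC[C:7](C)=[S:5]>>CC[C@@:7]1(C)[N:6]=[N:8][CH2:9][S:5]1`? The step drawn here, read from left to right, is a 1,3-dipolar cycloaddition of a diazo compound to a thiocarbonyl group. You can read two new bonds off the labels: C9-S5 forms and N6-C7 forms. Nothing is cut outright. C9-N8 drops to a single bond and S5-C7 drops to a single bond, so every pair of atoms joined in the reactants stays joined.

What is the molecule on the left? It is diazomethane, a chain of three heavy atoms: C9, N8 and N6. C9 is the methylene end and bears two hydrogens. It is drawn with a double bond to N8, and N8 is drawn with a double bond to N6. N8 carries the formal positive charge, and N6, the other end of the chain, carries the formal negative charge.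

And the partner? It is a thiocarbonyl compound. C7 is its thiocarbonyl carbon, with a double bond to S5, and it bears a methyl group and an ethyl group. S5 is terminal, bonded to C7 alone.

Which end meets which? As drawn, the methylene carbon C9 meets the sulfur S5, and the terminal nitrogen N6 meets the thiocarbonyl carbon C7.

What you get is a neutral ring of five atoms, with its two nitrogen atoms joined by a double bond. C9 is now a ring methylene between N8 and S5, and C7 now bears S5, N6, the methyl group and the ethyl group, with a defined configuration as drawn.

Gas phase, electronic energies, barriers from the separated molecules; the geometries come from B3LYP-D3(BJ)/def2-SVP. From M06-2X/def2-TZVP to ωB97M-V/def2-TZVP this step's barrier goes from 6.7 kcal/mol to 6.2 kcal/mol: by -0.5 kcal/mol. Eight of ten of the 30 steps of its class computed alike show a move between -1.6 kcal/mol and -0.4 kcal/mol, with a median of -1.0 kcal/mol: this step lies inside that span. What to allow for on a next step of this class computed alike: 0.6 kcal/mol around the barrier at M06-2X/def2-TZVP with the class's median added, as in eight of ten or more of these steps. On this step itself 6.7 kcal/mol with the median added gives 5.7 kcal/mol, 0.5 kcal/mol from the 6.2 kcal/mol at ωB97M-V/def2-TZVP: within that allowance; taken as it is, the barrier at M06-2X/def2-TZVP misses that at ωB97M-V/def2-TZVP by 0.5 kcal/mol; this step is itself among the 30 steps counted.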